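`[CH2:5]=[CH:6][CH:1]=[CH2:4].C[N:8]=[O:7]>>C[N:8]1[CH2:5][CH:6]=[CH:1][CH2:4][O:7]1`

`CC(=O)O/[CH:5]=[CH:6]/[CH:1]=[CH2:4].C[N:8]=[O:7]>>CC(=O)O[C@H:5]1[CH:6]=[CH:1][CH2:4][O:7][N:8]1C`

The two reactions shown share their class: either one, taken from left to right as drawn, is a hetero-Diels-Alder reaction of a diene with a heterodienophile.

Constant across the hydrogen member and the acetoxy member: the heterodienophile `C[N:8]=[O:7]`, with a methyl group on N8 and a double bond between N8 and O7, and the diene's four-carbon chain, C5, C6, C1, C4. The left-hand side of each reaction holds two separate molecules: that heterodienophile and a diene, `[CH2:5]=[CH:6][CH:1]=[CH2:4]` in the hydrogen member and `[CH2:4]=[CH:1]/[CH:6]=[CH:5]/OC(C)=O` in the acetoxy member. The right-hand side holds one molecule, `C[N:8]1[CH2:5][CH:6]=[CH:1][CH2:4][O:7]1` in the hydrogen member and `CC(=O)O[C@H:5]1[CH:6]=[CH:1][CH2:4][O:7][N:8]1C` in the acetoxy member, each with a six-membered ring running N8, C5, C6, C1, C4, O7 and back to N8.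

For both reactions, C5-N8 forms and C4-O7 forms. C5-C6 drops to a single bond, C1-C4 drops to a single bond, N8-O7 drops to a single bond, and C6-C1 rises to a double bond.

The one changed group stands on C5: a hydrogen in the hydrogen member, an acetoxy group, joined through its single-bonded oxygen, in the acetoxy member. On the left-hand side, that group sits on a terminal carbon of the diene. On the right-hand side, it sits on the ring carbon bonded to N8. Either way, it stands directly on an atom whose bonds change.

What is compared throughout is the electronic reaction energy at B3LYP-D3(BJ)/def2-SVP; lower means further towards the negative; at 1.0 kcal/mol or less apart, two reaction energies are too close to call; the structures of reactants and products were optimised once, in the gas phase, and both media use them; right-hand side less left-hand side, taken between the separate, relaxed molecules of the two sides: that is either member's reaction energy.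

In the gas phase the reaction energy of the hydrogen member is -36.1 kcal/mol and that of the acetoxy member -38.0 kcal/mol; the acetoxy member's reaction energy is the lower of the two, by 1.9 kcal/mol.

The reaction energies in a conductor-like polarizable continuum model of acetonitrile are -34.7 kcal/mol (the hydrogen member) and -36.6 kcal/mol (the acetoxy member); the difference comes to 1.9 kcal/mol, and the lower value belongs to the acetoxy member.

The acetoxy member's reaction energy less the hydrogen member's equals the energy of an exchange on paper, in which the acetoxy member's reaction runs forwards and the hydrogen member's backwards.

As the medium changes, the hydrogen member's reaction energy shifts by +1.4 kcal/mol, the acetoxy member's by +1.4 kcal/mol: the difference stays at -1.9 kcal/mol, the same to the tenth.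

For 479 pairs from 470 reactions of the class, the median shift of a reaction energy is 2.1 kcal/mol in size, the median change of a difference 0.6 kcal/mol; eight in ten differences change by 1.3 kcal/mol or less; ranking is possible in the gas phase for 337 pairs: in the conductor-like model of acetonitrile the ranking comes out the same in 318, opposite in 1, too close to call in 18; this pair is part of that count.

Given a further pair from this class, estimate the difference in the conductor-like model of acetonitrile by the one in the gas phase; eight times out of ten the two lie within 1.3 kcal/mol; in 318 of the 337 ranked pairs the lower member stays the same; the 0.6 kcal/mol of a difference compares with 2.1 kcal/mol for a reaction energy on its own: at least double; the counts compare one setting with the other and give no verdict on the continuum model.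

In this pair the difference is the same to the tenth at both settings, within the rule's 1.3 kcal/mol; in the gas phase as in the conductor-like model of acetonitrile, the lower reaction energy belongs to the acetoxy member.

How often such an estimate holds was counted on some computed cases of the class; for further cases it may hold less often.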